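Two bonds have to be made in `C/[N:6]=[N+:3](\C)[N-:2]C(=O)C(F)F.C[C:1]#[CH:7]>>C[N:6]1[N:3](C)[N:2](C(=O)C(F)F)[C:1](C)=[CH:7]1`: N6-C7 and N2-C1. No bond between two atoms is lost outright in the drawing. N6-N3 drops to a single bond, and C7-C1 drops to a double bond. N3-N2 is drawn as a single bond on both sides of the arrow.

As drawn, from left to right, this step is a 1,3-dipolar cycloaddition of an azimine to an alkyne.

What are the two molecules? The azimine `C/[N:6]=[N+:3](\C)[N-:2]C(=O)C(F)F` is an open chain of three nitrogens, N6, N3 and N2. N6 is joined to N3 by a double bond, and N3 to N2 by a single bond. N3 carries a formal positive charge and N2 a formal negative charge, and these two cancel over the molecule. The alkyne `[CH:7]#[C:1]C` holds its triple bond between C1 and C7.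

What sits on the reacting atoms? N6 bears a methyl group, and N3 bears a second one. N2 bears an acyl group: a carbonyl carbon joined to a carbon that carries two fluorines and one hydrogen. C1 bears the methyl group of the alkyne, and C7 bears a hydrogen. The substituted end of the triple bond therefore faces the acylated nitrogen, and the end with the hydrogen faces the methylated nitrogen at the far end of the chain.

What does the product look like? In `C[C:1]1=[CH:7][N:6](C)[N:3](C)[N:2]1C(=O)C(F)F` the three nitrogens and the two alkyne carbons make up a five-membered ring. Going round it, the order is N6, N3, N2, C1, C7, and the new bond N6-C7 closes the circuit back to N6. C1 and C7 are joined by the ring's one double bond. All three nitrogens are drawn neutral, and each keeps the group it had: methyl on N6, methyl on N3, the acyl group on N2.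

Which atoms take part at the saddle point? The two ends of the nitrogen chain each meet one end of the triple bond, N6 at C7 and N2 at C1, and N3 stands between them and gains no new partner. At the saddle point N6, N3, N2, C1 and C7 form a ring of five atoms.

Energies are electronic, at B3LYP-D3(BJ)/def2-SVP in the gas phase, counted from the complex of the two partners; how far a bond has come means the share made of its change in Wiberg bond order between the path's two ends. This step's barrier is 13.5 kcal/mol and its reaction energy -50.8 kcal/mol. The saddle point in numbers: N6-C7 2.05 Å (bond order 0.39) and N2-C1 2.28 Å (bond order 0.26).

30%: so far, on the mean, the two forming bonds have come at the saddle point; over 158 steps of the class, computed alike, the median is 30%, and the middle eight tenths run from 28% to 32%: this step lies inside that span. These steps split at their median reaction energy, -51.5 kcal/mol: the more downhill half has its saddle points at a median of 29%, the other half at 30%: within a point of each other: in this class the two halves do not part; this step is of the less downhill half. Over 87 classes computed alike the classes' saddle points lie at a median of 27% in the most downhill third of the classes, by their median reaction energies (-107.9 kcal/mol to -31.5 kcal/mol), of 39% in the middle third and of 51% in the third at the uphill end (-9.5 kcal/mol to +39.7 kcal/mol); this step's class, at -51.5 kcal/mol, stands in the first third; for related steps textbooks know this direction, the more downhill the earlier the saddle point, as the Hammond postulate. A next step of this step's class has 2 points to allow for around the class's median: eight of ten or more of its steps keep within that.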